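At the reactant end of the path I have two molecules in front of me, a diazo compound and an alkene, with every bond as drawn. The whole change, with the reacting atoms labelled, is `C[CH:2]=[N+:1]=[N-:9].CCO[CH:8]=[C:3](C)C>>CCO[C@H:8]1[C@@H:2](C)[N:1]=[N:9][C:3]1(C)C`. The step drawn here, read from left to right, is a 1,3-dipolar cycloaddition of a diazo compound to an alkene.

Reading the left side like any structure, the diazo compound is a short chain. C2 carries a methyl group and one hydrogen and is double-bonded to N1, which bears the formal plus charge. N1 is double-bonded in turn to N9, which bears the formal minus charge. In the alkene, C8 carries the ethoxy group and one hydrogen, C3 carries two methyl groups, and a double bond joins C8 to C3.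

Now the right side. The product holds a five-membered ring of two nitrogens and three carbons. Two bonds form: C2-C8 joins the two carbons that carry a hydrogen, and N9-C3 ties the end nitrogen to the carbon with the two methyl groups. C8-C3 drops to a single bond, and C2-N1 drops to a single bond. The ethoxy group stays on C8, and the methyl group stays on C2.

That much a pencil can tell me; the rest has to come from the calculation. For the numbers that come next, here the level is B3LYP-D3(BJ)/def2-SVP in the gas phase, energies are told in electronic energy and a barrier is measured from the complex of the two partners, save where something else is named; charges are IAO charges and bond orders are Wiberg bond orders in the IAO basis.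

The atoms to look at on the climb are C2 with C8 and N9 with C3. Once 26% of the stretch of the path in which the bonds change lies behind, the electronic energy at B3LYP-D3(BJ)/def2-SVP in the gas phase has come to 19.1 kcal/mol above the complex of the two partners; C2-C8 measures 2.37 Å (bond order 0.21), N9-C3 measures 2.37 Å (0.17).

Where does the transition state lie? The transition state lies at 36% of the stretch of the path in which the bonds change.

How high is it? The calculation gives a 20.5 kcal/mol barrier in electronic energy above the complex of the two partners at B3LYP-D3(BJ)/def2-SVP in the gas phase. Beside it stands a 22.5 kcal/mol barrier in electronic energy above the complex of the two partners at ωB97M-V/def2-TZVP//B3LYP-D3(BJ)/def2-SVP in the gas phase.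

How far have the two forming bonds come at that transition state? The two forming bonds have made 32% of their change in bond order at the transition state, on average: by that measure (under 40% early, over 60% late) it is early; where it lies on the way, in per cent of the stretch, is another measure. Along the path the bonds change in one stage.

Past the transition state, the atoms to watch are still C2 with C8 and N9 with C3. Once 77% of the stretch of the path in which the bonds change lies behind, the electronic energy at B3LYP-D3(BJ)/def2-SVP in the gas phase has come to 2.5 kcal/mol below the complex of the two partners; C2-C8 measures 1.78 Å (bond order 0.84), N9-C3 measures 1.90 Å (0.72).

At 77% of that stretch the path is not yet at its end: the energy there lies 23.6 kcal/mol above the minimum at the product end of the path. The step has a reaction energy that comes to -26.1 kcal/mol in electronic energy between the minima at the two ends of the path at B3LYP-D3(BJ)/def2-SVP in the gas phase. B3LYP-D3(BJ)/def2-SVP puts this step's reaction energy too high: on the same geometries ωB97M-V/def2-TZVP gives -35.1 kcal/mol.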